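`CC(C)[CH:8]=[C:7]=O.CC(C)[CH:3]=[C:4]=O`

Every member starts from the ketene `CC(C)C=C=O`, whose C3 bears an isopropyl group and a hydrogen and whose C4 is the carbonyl carbon. The partner is a second ketene with its carbonyl carbon labelled C7 and its terminal carbon labelled C8, and the group on C8 is the one place that varies. The ethyl member shows the connections: `CC[CH:8]=[C:7]=O.CC(C)[CH:3]=[C:4]=O>>CC[C@H:8]1[C:7](=O)[C@H:3](C(C)C)[C:4]1=O`. In every member C8-C4 forms and C7-C3 forms, while C8-C7 drops to a single bond and C3-C4 drops to a single bond. Each product is a ring of four carbons carrying two ketone groups. Taking the partners in turn, C8 carries an ethyl group in `CC[CH:8]=[C:7]=O`, a chlorine in `O=[C:7]=[CH:8]Cl`, a methoxy group in `CO[CH:8]=[C:7]=O`, an isopropyl group in `CC(C)C=C=O` and a methyl group in `C[CH:8]=[C:7]=O`. The ethyl, isopropyl and methyl members place a carbon on C8, the chloro member a chlorine and the methoxy member an oxygen. In the isopropyl member both ketenes are the same molecule.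

The forecaster reasoned that the barrier should turn on two things: how strongly the group on C8 would polarize its own ketene, and how much size it would bring near the forming bonds. The forecaster expected that the chloro member would have the lowest barrier, since chlorine should make C7 a better electrophile toward C3 and should bring no penalty in size. The methoxy member was expected next, since the oxygen was taken to make C8 a stronger nucleophile toward C4, while it should leave C7 a poorer electrophile than chlorine would; the first premise mistakes which way methoxy polarizes the double bond, for although a ketene is nucleophilic at its terminal carbon, a methoxy group there pushes π density toward C7, not C8. Among the three alkyl members the forecaster judged that size at C8 would decide, with the barrier expected to climb from methyl through ethyl to isopropyl.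

For the energies of this series, the level is ωB97M-V/def2-TZVP//B3LYP-D3(BJ)/def2-SVP in the gas phase and the energies are given in electronic energy, unless something else is named; a barrier is counted from the separated molecules. The blind forecast that the barriers would rise in the order the chloro member, the methoxy member, the methyl member, the ethyl member and the isopropyl member does not hold: in rising order of the barrier in electronic energy above the separated molecules at ωB97M-V/def2-TZVP//B3LYP-D3(BJ)/def2-SVP in the gas phase: the methoxy member, 15.6 kcal/mol; the isopropyl member, 16.7 kcal/mol; the ethyl member, 17.8 kcal/mol, and the methyl member, 18.4 kcal/mol, about the same; the chloro member, 22.0 kcal/mol. The five barriers span a range of 6.4 kcal/mol between the lowest and the highest value of the barrier in electronic energy above the separated molecules at ωB97M-V/def2-TZVP//B3LYP-D3(BJ)/def2-SVP in the gas phase in the series.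

Now the reaction energies. In rising order of the reaction energy in electronic energy between the separate, relaxed molecules of the two sides at ωB97M-V/def2-TZVP//B3LYP-D3(BJ)/def2-SVP in the gas phase: the methoxy member, -34.6 kcal/mol; the chloro member, -32.1 kcal/mol; the isopropyl member, -30.4 kcal/mol, and the ethyl member, -30.0 kcal/mol, and the methyl member, -29.8 kcal/mol, about the same. Does the reaction energy go along with the barrier here? Among the five members, in four of the seven pairs that differ in both, the lower barrier in electronic energy above the separated molecules at ωB97M-V/def2-TZVP//B3LYP-D3(BJ)/def2-SVP in the gas phase goes with the lower reaction energy between the separate, relaxed molecules of the two sides, in the other three with the higher: the two do not go one way together; in two further pairs the barrier differs though the reaction energy does not.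

The forming bonds at the transition state come next. In rising order of the length of C8-C4 at the transition state: the isopropyl member, 1.70 Å, and the ethyl member, 1.71 Å, and the methyl member, 1.71 Å, about the same; the methoxy member, 1.76 Å, and the chloro member, 1.78 Å, about the same. Does the C8-C4 distance at the transition state go along with the barrier? Among the five members, in three of the six pairs that differ in both, the lower barrier in electronic energy above the separated molecules at ωB97M-V/def2-TZVP//B3LYP-D3(BJ)/def2-SVP in the gas phase goes with the shorter C8-C4 distance at the transition state, in the other three with the longer: the two do not go one way together; in three further pairs the barrier differs though that distance does not.

The second forming bond comes next. In rising order of the length of C7-C3 at the transition state: the ethyl member, 2.69 Å, and the methyl member, 2.69 Å, and the isopropyl member, 2.70 Å, about the same; the methoxy member, 2.74 Å, and the chloro member, 2.76 Å, about the same. Does the C7-C3 distance at the transition state go along with the barrier? Among the five members, in three of the six pairs that differ in both, the lower barrier in electronic energy above the separated molecules at ωB97M-V/def2-TZVP//B3LYP-D3(BJ)/def2-SVP in the gas phase goes with the shorter C7-C3 distance at the transition state, in the other three with the longer: the two do not go one way together; in three further pairs the barrier differs though that distance does not.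

Bond orders come next. By bond order is meant the Wiberg bond order in the IAO basis, at B3LYP-D3(BJ)/def2-SVP. Among the members with chlorine or oxygen on C8, the transition state of the chloro member is early and the transition state of the methoxy member is early. For these two, on average the two forming bonds stand at 38% of their change in bond order at the transition state of the chloro member, and on average the two forming bonds stand at 39% of their change in bond order at the transition state of the methoxy member. Among the members with a carbon on C8, the transition state of the ethyl member is central, the transition state of the isopropyl member is central, and the transition state of the methyl member is central. For the ethyl member, on average the two forming bonds stand at 43% of their change in bond order at the transition state of the ethyl member. The two branched and unbranched neighbours stand beside it: on average the two forming bonds stand at 43% of their change in bond order at the transition state of the isopropyl member, and on average the two forming bonds stand at 42% of their change in bond order at the transition state of the methyl member.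

How evenly do the two forming bonds change? The saddle points carry a synchronicity of 0.35 at the transition state of the ethyl member, a synchronicity of 0.33 at the transition state of the chloro member, and a synchronicity of 0.32 at the transition state of the methoxy member. The remaining two carry a synchronicity of 0.34 at the transition state of the isopropyl member and a synchronicity of 0.36 at the transition state of the methyl member. Bond by bond, C8-C4 is further along than C7-C3 at the transition state of the ethyl member, and C8-C4 is further along than C7-C3 at the transition state of the chloro member.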